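Start with the drawing, the one thing here that needs no trust: `O=[C:8]=[C:5](F)F.CCC[C:2]#[C:9]C(F)(F)F>>CCC[C:2]1=[C:9](C(F)(F)F)[C:5](F)(F)[C:8]1=O`. In `O=[C:8]=[C:5](F)F`, C8 is the carbonyl carbon, double-bonded to oxygen, and its neighbour C5 carries two fluorine atoms. In `CCC[C:2]#[C:9]C(F)(F)F`, a triple bond joins C2, which carries the propyl group, to C9, which carries the trifluoromethyl group. Of those two groups the propyl group is the lighter, and the trifluoromethyl group the heavier. That gives each carbon of the triple bond its name.

The drawing leaves the pairing open. The carbonyl carbon can bond to either end of the triple bond, and C5 then takes the other end. On the lighter-group carbon to carbonyl carbon path, C8-C2 and C5-C9 form, giving `CCC[C:2]1=[C:9](C(F)(F)F)[C:5](F)(F)[C:8]1=O`. On the heavier-group carbon to carbonyl carbon path, C8-C9 and C5-C2 form, giving `CCC[C:2]1=[C:9](C(F)(F)F)[C:8](=O)[C:5]1(F)F`. Each product holds a four-membered ring, and in each C5-C8 drops to a single bond and C2-C9 to a double bond.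

A drawing of the two ends says nothing about the way between them, and a sceptic wants yardsticks before asking about it: by bond order is meant the Wiberg bond order in the IAO basis, by charge the IAO charge, at B3LYP-D3(BJ)/def2-SVP. Three things have to be known. How far has each new bond come at the transition state? What barrier belongs to each path? And what sets the two transition states apart?

Take the bonds of the path through C8-C2. C8-C2 has made 35% of its change in bond order at the transition state of the lighter-group carbon to carbonyl carbon path, and C5-C9 has made 10% of its change in bond order. The same question goes to the rival pairing. C8-C9 has made 31% of its change in bond order at the transition state of the heavier-group carbon to carbonyl carbon path, and C5-C2 has made 8% of its change in bond order.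

Now for the heights, and here the terms must be fixed again. Energies are given in electronic energy at ωB97M-V/def2-TZVP//B3LYP-D3(BJ)/def2-SVP in the gas phase and a barrier is counted from the separated molecules, unless something else is named. Both paths begin from the same two molecules, and the two barriers can stand side by side. From the lighter-group carbon to carbonyl carbon path to the heavier-group carbon to carbonyl carbon path the barrier in electronic energy above the separated molecules at ωB97M-V/def2-TZVP//B3LYP-D3(BJ)/def2-SVP in the gas phase goes down by 3.0 kcal/mol, from 10.7 kcal/mol to 7.7 kcal/mol. The heavier-group carbon to carbonyl carbon path is favoured over the lighter-group carbon to carbonyl carbon path, of the paths computed.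

A careful reader also wants the two ends of each path compared. The calculation brings a reaction energy on the lighter-group carbon to carbonyl carbon path of -73.7 kcal/mol in electronic energy between the separate, relaxed molecules of the two sides at ωB97M-V/def2-TZVP//B3LYP-D3(BJ)/def2-SVP in the gas phase. Beside it stands a reaction energy on the heavier-group carbon to carbonyl carbon path of -74.7 kcal/mol in electronic energy between the separate, relaxed molecules of the two sides at ωB97M-V/def2-TZVP//B3LYP-D3(BJ)/def2-SVP in the gas phase.

What, then, can be said of the transition states themselves? Where do they lie along their paths? The transition state is early in both paths. Within each one, how do the two new bonds stand against each other? At the transition state of the lighter-group carbon to carbonyl carbon path, C5-C9 is less advanced than C8-C2. At the transition state of the heavier-group carbon to carbonyl carbon path, C5-C2 is less advanced than C8-C9.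

The charges remain to be asked about, atom by atom. What does the carbonyl carbon carry? The charge on C8 at the transition state of the lighter-group carbon to carbonyl carbon path, 0.27 e, and that at the transition state of the heavier-group carbon to carbonyl carbon path, 0.27 e, are about the same. And its neighbour with the two fluorine atoms? The calculation places 0.40 e on C5 at the transition state of the lighter-group carbon to carbonyl carbon path, and 0.38 e on C5 at the transition state of the heavier-group carbon to carbonyl carbon path. What of the two carbons of the former triple bond? One path has 0.06 e on C2 at the transition state of the lighter-group carbon to carbonyl carbon path and -0.06 e on C9. The rival path has 0.11 e on C2 at the transition state of the heavier-group carbon to carbonyl carbon path and -0.11 e on C9.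

A sceptic also asks to see the barriers a second time, from the method that supplied the geometries: the barrier in electronic energy above the separated molecules at B3LYP-D3(BJ)/def2-SVP in the gas phase on the heavier-group carbon to carbonyl carbon path, 2.0 kcal/mol, is lower than that on the lighter-group carbon to carbonyl carbon path, 5.8 kcal/mol.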